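`C[N-:5][N+:7]#[C:3]C(F)(F)F.CN(C)C(=O)[CH:6]=[CH2:4]`

One group is swapped between our two reactions, and it sits on C6. Here is the reaction with the dimethylcarbamoyl group drawn on that carbon: `C[N-:5][N+:7]#[C:3]C(F)(F)F.CN(C)C(=O)[CH:6]=[CH2:4]>>CN(C)C(=O)[C@@H:6]1[C:3](C(F)(F)F)=[N:7][N:5](C)[CH2:4]1`. In the second reaction the alkene partner is `CC(C)C[CH:6]=[CH2:4]`, with an isobutyl group on C6 and everything else untouched.

Let us read the board. The partner common to both reactions, `C[N-:5][N+:7]#[C:3]C(F)(F)F`, has a negative formal charge on N5, a positive formal charge on N7, a methyl group on N5 and a trifluoromethyl group on C3. From the drawing, C3-C6 forms, N5-C4 forms, C6-C4 drops to a single bond, C3-N7 drops from a triple to a double bond, and a ring of five atoms closes. So the swapped group stands directly on an atom that takes a new bond, and its neighbour C4 takes the other new bond.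

What does this one swap do to the barrier? How far has each new bond come at the transition state? Where do the charges on the reacting atoms differ, if they differ at all?

Before we write any energy on the board, we fix the terms: unless the sentence names something else, read every energy as electronic energy at ωB97M-V/def2-TZVP on geometries from B3LYP-D3(BJ)/def2-SVP in the gas phase and every barrier as measured from the separated molecules. In the calculation, going from the dimethylcarbamoyl member to the isobutyl member raises the barrier in electronic energy above the separated molecules at ωB97M-V/def2-TZVP//B3LYP-D3(BJ)/def2-SVP in the gas phase by 4.2 kcal/mol, from 3.1 kcal/mol to 7.3 kcal/mol.

For the transition states we fix the terms once again: by bond order is meant the Wiberg bond order in the IAO basis, by charge the IAO charge, at B3LYP-D3(BJ)/def2-SVP. We begin with C3-C6, the bond at the carbon that carries the group, and then take N5-C4. N5-C4 and C3-C6 are about equally far along at the transition state of the dimethylcarbamoyl member. Setting the two members side by side, the two members are about the same in the share of its change in bond order that C3-C6 has made, the share of its change in bond order that N5-C4 has made and the charge on C3, all at the transition state. As for the position on the path, the transition state is early in both members.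

Now the charges at the transition state. We look at C6, the carbon that carries the group: the charge on C6 at the transition state of the isobutyl member, -0.13 e, is more positive than that at the transition state of the dimethylcarbamoyl member, -0.21 e. Next door, on the carbon that N5 is bonding to, the charge on C4 at the transition state of the dimethylcarbamoyl member, -0.24 e, is more positive than that at the transition state of the isobutyl member, -0.29 e. On the nitrogen end of that forming bond, the charge on N5 at the transition state of the isobutyl member, -0.17 e, is more negative than that at the transition state of the dimethylcarbamoyl member, -0.14 e.

Where does each step end? The reaction energy in electronic energy between the separate, relaxed molecules of the two sides at ωB97M-V/def2-TZVP//B3LYP-D3(BJ)/def2-SVP in the gas phase for the dimethylcarbamoyl member, -74.6 kcal/mol, and that for the isobutyl member, -74.5 kcal/mol, are about the same.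

The board takes a second pair of barriers as well: in the calculation, the barrier in electronic energy above the separated molecules at B3LYP-D3(BJ)/def2-SVP in the gas phase for the isobutyl member, 2.1 kcal/mol, is higher than that for the dimethylcarbamoyl member, -2.7 kcal/mol.

Does the charge on C4 go along with the barrier here?

In this pair the lower barrier in electronic energy above the separated molecules at ωB97M-V/def2-TZVP//B3LYP-D3(BJ)/def2-SVP in the gas phase goes with the less negative charge on C4 at the transition state.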